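`CC(=O)N(C)[c:9]1[c:13]([O:8][CH2:2][CH:12]=[CH2:5])[cH:1][cH:4][cH:11][cH:10]1`

The ether oxygen O8 links ring carbon C13 to the methylene end C2 of an allyl chain, and that chain runs through C12 to the terminal carbon C5. C13 has two ring neighbours. C9 carries a nitrogen bearing a methyl and an acetyl group, while C1 carries a hydrogen. The step as drawn is `CC(=O)N(C)[c:9]1[c:13]([O:8][CH2:2][CH:12]=[CH2:5])[cH:1][cH:4][cH:11][cH:10]1>>CC(=O)N(C)[C:9]1=[CH:10][CH:11]=[CH:4][C@H:1]([CH2:5][CH:12]=[CH2:2])[C:13]1=[O:8]`. As drawn, from left to right, this step is a Claisen-type [3,3]-sigmatropic rearrangement of an allyl vinyl or allyl aryl ether, sulfide or amine. C1-C5 forms and O8-C2 breaks. C13-O8 rises to a double bond, C2-C12 rises to a double bond, and C12-C5 drops to a single bond.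

From these structures, the forecaster reasoned that the acylated nitrogen would donate only weakly into the ring. The forecaster assumed that the unsubstituted allyl ends would bring no speed-up. It expected the ring to give up aromatic stabilisation at the transition state, and it judged that the barrier should sit near the usual value for rearrangements of aryl ethers. The forecaster judged that a new carbonyl double bond and a new carbon-carbon bond would roughly offset the lost carbon-oxygen bond and the lost aromatic stabilisation. It concluded that the product should lie below the reactant.

From here on, unless something else is named, an energy here is an electronic energy at ωB97M-V/def2-TZVP on geometries from B3LYP-D3(BJ)/def2-SVP in the gas phase and a barrier is counted from the reactant at its lowest located minimum. The calculation gives the step a barrier of 40.1 kcal/mol in electronic energy above the reactant at its lowest located minimum at ωB97M-V/def2-TZVP//B3LYP-D3(BJ)/def2-SVP in the gas phase. The blind forecast of 32.0 kcal/mol for the barrier in electronic energy above the reactant at its lowest located minimum at ωB97M-V/def2-TZVP//B3LYP-D3(BJ)/def2-SVP in the gas phase came out 8.1 kcal/mol too low.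

That figure is one of several that the same saddle point can carry. Starting from the bare electronic energy, zero-point energy gives a barrier of 38.7 kcal/mol in electronic energy with zero-point energy above the reactant at its lowest located minimum at ωB97M-V/def2-TZVP//B3LYP-D3(BJ)/def2-SVP in the gas phase. Enthalpy comes next, with a barrier of 38.2 kcal/mol in enthalpy above the reactant at its lowest located minimum at ωB97M-V/def2-TZVP//B3LYP-D3(BJ)/def2-SVP in the gas phase. Free energy in the harmonic treatment gives a barrier of 40.1 kcal/mol in free energy (harmonic, 1 atm) above the reactant at its lowest located minimum at ωB97M-V/def2-TZVP//B3LYP-D3(BJ)/def2-SVP in the gas phase. The standard state of a dissolved species is the fixed reference concentration at which its free energy is quoted, in place of the fixed reference pressure used for a gas. Referred to that state, with the low modes treated after Grimme, the saddle point carries a barrier of 39.6 kcal/mol in free energy (low modes after Grimme, 1 M) above the reactant at its lowest located minimum at ωB97M-V/def2-TZVP//B3LYP-D3(BJ)/def2-SVP in the gas phase.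

The level of theory is the next thing to vary, on unchanged geometries. With the saddle point and the minima on both sides kept as optimised at B3LYP-D3(BJ)/def2-SVP, the barrier in electronic energy above the reactant at its lowest located minimum in the gas phase comes to 32.8 kcal/mol at B3LYP-D3(BJ)/def2-SVP, 31.1 kcal/mol at B3LYP-D3(BJ)/6-31G(d), 35.3 kcal/mol at PBE0-D3(BJ)/def2-TZVP, 40.1 kcal/mol at ωB97X-D/def2-TZVP and 40.1 kcal/mol at ωB97M-V/def2-TZVP.

Continuum media come last among the variations. The barrier, counted from the reactant at its lowest located minimum, falls by 1.2 kcal/mol on the way from the gas phase into a conductor-like polarizable continuum model of acetonitrile, at B3LYP-D3(BJ)/def2-SVP, in electronic energy. For the other solvent, the barrier, counted from the reactant at its lowest located minimum, moves by 0.1 kcal/mol on the way from the gas phase into the SMD (solvation model based on density) continuum model of toluene, at B3LYP-D3(BJ)/def2-SVP, in electronic energy: the two values count as about the same.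

The step leads to the ring ketone with its new allyl group on C1. The path shows a reaction energy of 9.3 kcal/mol in electronic energy between the minima at the two ends of the path at ωB97M-V/def2-TZVP//B3LYP-D3(BJ)/def2-SVP in the gas phase. The two species taken apart from the path show a reaction energy of 10.7 kcal/mol in electronic energy between the reactant and the product, each at its lowest located minimum at ωB97M-V/def2-TZVP//B3LYP-D3(BJ)/def2-SVP in the gas phase. The blind forecast of -4.0 kcal/mol for the reaction energy in electronic energy between the reactant and the product, each at its lowest located minimum at ωB97M-V/def2-TZVP//B3LYP-D3(BJ)/def2-SVP in the gas phase came out 14.7 kcal/mol too low.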